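`COC(=O)O[C:1]1=[CH:6][O:5][C:4]1(C)C>>COC(=O)O[C:1]([CH:6]=[O:5])=[C:4](C)C` and `CCC(=O)[C:1]1=[CH:6][O:5][C:4]1(C)C>>CCC(=O)[C:1]([CH:6]=[O:5])=[C:4](C)C`.

As drawn, from left to right, either reaction is a four-electron ring opening of a 2H-oxete.

Same in both: a four-membered ring of three carbons and one oxygen, with one double bond in the ring and two methyl groups on a single ring carbon. Reading the labels, C1 is double-bonded to C6, C6 carries a hydrogen and is bonded to O5, O5 is bonded to C4, and C4, which holds both methyl groups, is bonded back to C1. The change is also shared: O5-C4 breaks and the ring opens. O5-C6 rises to a double bond, C1-C4 rises to a double bond, and C6-C1 drops to a single bond. The one group that differs stands on C1. In the methoxycarbonyloxy member, C1 carries a methyl carbonate unit through an oxygen atom. In the propanoyl member, C1 carries the carbonyl carbon of a propanoyl chain directly. In each member the group sits right on C1, an end of both C1-C4 and C6-C1, and next to C4, an end of the breaking bond. Both products are open chains: C6 and O5 form an aldehyde on C1, and C4 is the dimethyl end of the alkene, with the varied group still on C1.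

Electronic energy and the level B3LYP-D3(BJ)/def2-SVP apply to every barrier here; either member's barrier starts from the reactant at its lowest located minimum; two barriers that lie 1.0 kcal/mol or less apart count as too close to call; the energies in both media rest on the geometries optimised in the gas phase.

In the gas phase the barrier is 23.9 kcal/mol for the methoxycarbonyloxy member and 19.7 kcal/mol for the propanoyl member; between the two lies a gap of 4.2 kcal/mol, the propanoyl member being the lower.

In a conductor-like polarizable continuum model of toluene, the methoxycarbonyloxy member has a barrier of 22.7 kcal/mol and the propanoyl member one of 18.7 kcal/mol: the two lie 4.0 kcal/mol apart, and the propanoyl member has the lower barrier.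

The methoxycarbonyloxy member's barrier moves by -1.2 kcal/mol from the gas phase to the conductor-like model of toluene, the propanoyl member's by -1.0 kcal/mol; the gap, the propanoyl member's barrier less the methoxycarbonyloxy member's, goes from -4.2 kcal/mol to -4.0 kcal/mol: a move of 0.2 kcal/mol.

With 368 pairs of 264 reactions of this class counted, the sizes of the moves have these medians: 1.0 kcal/mol for a barrier, 0.2 kcal/mol for a gap; for eight of ten gaps the move is 0.5 kcal/mol or less; of the 296 pairs whose gap is called in the gas phase, the order in the conductor-like model of toluene is the same in 289, the reverse in none and too close to call in 7; this pair is among those counted.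

Where a further pair of the class comes in, the gap in the gas phase stands for the gap in the conductor-like model of toluene, give or take 0.5 kcal/mol in eight cases of ten; a barrier by itself moves by 1.0 kcal/mol in the median, at least twice as far as a gap (0.2 kcal/mol); the 0.5 kcal/mol comes from the spread of the gaps' moves and says nothing of the error of the continuum model.

The gap of this pair moves by 0.2 kcal/mol, which lies within the 0.5 kcal/mol that covers eight cases of ten; the pair's order holds: the propanoyl member has the lower barrier in the gas phase and in the conductor-like model of toluene.

How often such an estimate holds was counted on some computed cases of the class; for further cases it may hold less often.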